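How far apart do the two computed barriers of this step lie, and what should I allow for on a next step of its class? Start with the drawing, `CC/[C:5](C)=[S+:9]/[O-:1].FC(F)(F)[C:2]#[CH:7]>>CC[C@@:5]1(C)[S:9][O:1][C:2](C(F)(F)F)=[CH:7]1`, and with the groups that sit on its reacting atoms. The step drawn here, read from left to right, is a 1,3-dipolar cycloaddition of a sulfine (a thiocarbonyl oxide) to an alkyne.

The sulfine `CC/[C:5](C)=[S+:9]/[O-:1]` offers a chain of three atoms: C5, S9 and O1. C5 carries one methyl group and one ethyl group, and a double bond joins it to S9. No hydrogen sits on C5. S9 bears a formal positive charge and is bonded to O1, which bears a formal negative charge and has S9 as its one neighbour. The alkyne `[CH:7]#[C:2]C(F)(F)F` offers two carbons joined by a triple bond. C2 carries the trifluoromethyl group, whose own carbon bears three fluorine atoms and stays outside the bond changes. C7 is the terminal carbon and carries one hydrogen.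

Now pair the ends as the labels do. C5, the carbon end of the sulfine, meets C7, the hydrogen-bearing end of the alkyne, and C5-C7 forms. O1, the oxygen end, meets C2, the carbon with the trifluoromethyl group, and O1-C2 forms. That makes two new bonds. C5-S9 drops to a single bond, and C7-C2 passes from a triple bond to a double bond. S9-O1 is drawn as a single bond on both sides of the arrow.

What is new in `CC[C@:5]1(C)[CH:7]=[C:2](C(F)(F)F)[O:1][S:9]1` is a five-membered ring with sulfur and oxygen side by side, and the formal charges are gone. C5 now bears four different substituents and is drawn with a defined configuration, and a double bond links C2, still carrying its trifluoromethyl group, to C7, still carrying its hydrogen.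

The geometries come from B3LYP-D3(BJ)/def2-SVP; the barriers, electronic energies in the gas phase, count from the separated molecules. This step's barrier reads 12.1 kcal/mol at B3LYP-D3(BJ)/def2-SVP and 20.4 kcal/mol at B3LYP-D3(BJ)/def2-TZVP, a move by +8.3 kcal/mol. Among the 511 steps of its class computed alike the median move is +8.2 kcal/mol; between +6.9 kcal/mol and +9.8 kcal/mol lie eight of ten: this step lies inside that span. In eight of ten or more of these steps the class's median, added to the barrier at B3LYP-D3(BJ)/def2-SVP, gave the barrier at B3LYP-D3(BJ)/def2-TZVP to within 1.6 kcal/mol: on a next step of the class computed alike allow for that much. For this step the sum is 20.3 kcal/mol and the barrier at B3LYP-D3(BJ)/def2-TZVP 20.4 kcal/mol: 0.1 kcal/mol apart, within the allowance.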